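Here is the problem as it is set. Take the rearrangement `[H]/N=[CH:9]\[N:6](C)[C:1](N)=[C:8](C)C>>[H]/N=[CH:9]\[C:8](C)(C)/[C:1](N)=[N:6]/C`. How high is the barrier, and how long are C8-C9 and N6-C9 at the transition state? For the convention, energies are given in electronic energy at B3LYP-D3/TZVP in the gas phase, unless something else is named, and a barrier is counted from the reactant as the data set optimised it on its own. The saddle point and the energies, at B3LYP-D3/TZVP, come from the RGD1 data set, which assigned the saddle point to this reaction with a trained classifier and reports no path followed from it at a DFT level; ours, on the data set's geometries, are the bond orders and charges, at B3LYP-D3(BJ)/def2-SVP.

Now let us solve it, and you begin with the drawn structures. What is bonded to what? In the reactant, C9 is the carbon of an imine group and hangs on N6. N6 also carries a methyl group and is bonded to C1. C1 carries an amino group and is double-bonded to C8, which bears two methyl groups. In the product, C9 sits on C8, which now has four carbon neighbours. You can read the changes directly: C8-C9 forms, N6-C9 breaks, N6-C1 rises to a double bond, and C1-C8 drops to a single bond. How many atoms take part? Four: N6, C1, C8 and C9, and at the saddle point they make up a four-membered ring.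

What would you guess from the structures alone? The forecaster reasoned that a four-centre arrangement should be costly. It thought that the pi system of the migrating carbon could interact with both termini at once, and it expected this to ease the shift only in part. The forecaster argued that the two methyl groups on C8 would raise the transition state as well. The forecaster reasoned that the amino group and the methyl group should support positive character at C1 and N6, so that a partly broken old bond would be tolerable. It therefore expected the old bond to be stretched less than the new bond is formed, with the forming distance the longer of the two.

How high is the climb? The calculation gives a 46.2 kcal/mol barrier in electronic energy at B3LYP-D3/TZVP in the gas phase (above the reactant as the data set optimised it on its own). On the barrier: the blind forecast of 38.0 kcal/mol for the barrier in electronic energy at B3LYP-D3/TZVP in the gas phase (above the reactant as the data set optimised it on its own) came out 8.2 kcal/mol too low.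

And the other direction? For the balance of the two sides the calculation gives a reaction energy in electronic energy at B3LYP-D3/TZVP in the gas phase (between the molecules of the two sides, each as the data set optimised it on its own) that comes to -2.7 kcal/mol. The way back then meets a 48.9 kcal/mol reverse barrier in electronic energy at B3LYP-D3/TZVP in the gas phase (above the product as the data set optimised it on its own).

Where do the two changing bonds stand in the four-membered ring? The calculated saddle point shows lengths of 1.94 Å for C8-C9 and 1.56 Å for N6-C9 at the transition state. On the forming bond: the forecast of 2.15 Å for C8-C9 came out 0.21 Å too long. On the breaking bond: the forecast of 1.95 Å for N6-C9 came out 0.39 Å too long.

How far has each bond changed? One note before you look: the bond orders are of Wiberg's kind, in the IAO basis and the charges are IAO charges, at B3LYP-D3(BJ)/def2-SVP on the data set's geometries. On that measure, C8-C9 stands at 53% of its change in bond order at the transition state, and N6-C9 stands at 32% of its change in bond order. The other two ring bonds show an N6-C1 bond order of 1.44 and a C1-C8 bond order of 1.08. As for the position of the saddle point, this is a central transition state.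

Answer: a barrier of 46.2 kcal/mol in electronic energy at B3LYP-D3/TZVP in the gas phase (above the reactant as the data set optimised it on its own); C8-C9 at 1.94 Å and N6-C9 at 1.56 Å at the transition state.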